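`COC(=O)[C:2]1=[C:1](c2cc(F)cc(F)c2)[O:4][C:8](=[O:7])[C:9]1=[O:6]`

The reactant is a five-membered ring. C1 carries the difluorophenyl ring and is bonded to the ring oxygen O4, and its neighbour C2 carries the methyl ester group. C8 and C9 are the two carbonyl carbons of the ring, with O7 on C8 and O6 on C9. The step as drawn is `COC(=O)[C:2]1=[C:1](c2cc(F)cc(F)c2)[O:4][C:8](=[O:7])[C:9]1=[O:6]>>COC(=O)[C:2]([C:1](c1cc(F)cc(F)c1)=[O:4])=[C:9]=[O:6].[C-:8]#[O+:7]`.

The step drawn here, read from left to right, is a loss of carbon monoxide from a furan-2,3-dione to an alpha-oxoketene.

Which bonds change? O4-C8 and C8-C9 break, both at C8, and this carbon departs with O7 as carbon monoxide, while C8-O7 rises to a triple bond. O4-C1 rises to a double bond. C9-C2 rises to a double bond as well, and C2-C1 drops to a single bond.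

How high should the climb be? The forecaster pictured both ring bonds of C8 breaking in one transition state. Two single bonds breaking against only weak bond formation were expected to push the barrier up. Conjugation of the ester group and the aryl ring with the developing ketene should pull it back down. The forecaster expected O4 to acquire carbonyl character early, which should also help.

What should the step cost overall? The forecaster reasoned that the new carbonyl on O4 and the cumulated bond at C9 would only partly pay for the lost single bonds. It concluded that the step would be uphill in electronic energy.

What does the calculation say of the saddle point? Energies are given in electronic energy at ωB97M-V/def2-TZVP//B3LYP-D3(BJ)/def2-SVP in the gas phase, unless something else is named, and a barrier is counted from the reactant at its lowest located minimum. The step has a barrier in electronic energy above the reactant at its lowest located minimum at ωB97M-V/def2-TZVP//B3LYP-D3(BJ)/def2-SVP in the gas phase that comes to 27.0 kcal/mol. The blind forecast of 32.0 kcal/mol for the barrier in electronic energy above the reactant at its lowest located minimum at ωB97M-V/def2-TZVP//B3LYP-D3(BJ)/def2-SVP in the gas phase was 5.0 kcal/mol too high.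

Does that figure depend on the kind of energy? Zero-point energy is the vibrational energy that a molecule keeps even in its lowest vibrational state. With this term included, the step has a barrier in electronic energy with zero-point energy above the reactant at its lowest located minimum at ωB97M-V/def2-TZVP//B3LYP-D3(BJ)/def2-SVP in the gas phase that comes to 24.0 kcal/mol. Enthalpy brings a barrier in enthalpy above the reactant at its lowest located minimum at ωB97M-V/def2-TZVP//B3LYP-D3(BJ)/def2-SVP in the gas phase that comes to 24.8 kcal/mol. Free energy brings a barrier in free energy (harmonic, 1 atm) above the reactant at its lowest located minimum at ωB97M-V/def2-TZVP//B3LYP-D3(BJ)/def2-SVP in the gas phase that comes to 22.8 kcal/mol. A separate treatment of the low modes yields a barrier in free energy (low modes after Grimme, 1 atm) above the reactant at its lowest located minimum at ωB97M-V/def2-TZVP//B3LYP-D3(BJ)/def2-SVP in the gas phase that comes to 23.3 kcal/mol. The standard state comes next: the harmonic treatment has a barrier in free energy (harmonic, 1 M) above the reactant at its lowest located minimum at ωB97M-V/def2-TZVP//B3LYP-D3(BJ)/def2-SVP in the gas phase that comes to 22.8 kcal/mol, and the low-mode treatment has a barrier in free energy (low modes after Grimme, 1 M) above the reactant at its lowest located minimum at ωB97M-V/def2-TZVP//B3LYP-D3(BJ)/def2-SVP in the gas phase that comes to 23.3 kcal/mol.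

Where does the step lead? The step has an 8.8 kcal/mol reaction energy in electronic energy between the minima at the two ends of the path at ωB97M-V/def2-TZVP//B3LYP-D3(BJ)/def2-SVP in the gas phase. The same path has a 17.8 kcal/mol reaction energy in electronic energy between the minima at the two ends of the path at B3LYP-D3(BJ)/def2-SVP in the gas phase. The step also has an 11.0 kcal/mol reaction energy in electronic energy between the separate, relaxed molecules of the two sides at ωB97M-V/def2-TZVP//B3LYP-D3(BJ)/def2-SVP in the gas phase. The blind forecast of 8.0 kcal/mol for the reaction energy in electronic energy between the separate, relaxed molecules of the two sides at ωB97M-V/def2-TZVP//B3LYP-D3(BJ)/def2-SVP in the gas phase was 3.0 kcal/mol too low.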